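At the reactant end of the path, with every bond as drawn, lies the ring compound `CC1(C)SC=CC=C1Oc1ccccc1`. Its ring is six-membered and holds one sulfur atom and five carbon atoms. The reaction, with labels on the reacting atoms, is `C[C:9]1(C)[S:8][CH:5]=[CH:4][CH:1]=[C:6]1Oc1ccccc1>>C[C:9](C)=[C:6](Oc1ccccc1)/[CH:1]=[CH:4]\[CH:5]=[S:8]`. The step drawn here, read from left to right, is a six-electron ring opening of a 2H-thiopyran, in which the bond from sulfur to the saturated ring carbon breaks, to an open-chain thiocarbonyl compound with a cis middle double bond.

Read around the ring, the labelled reactant gives the sequence S8, C5, C4, C1, C6, C9, and C9 is joined back to S8. C9 is the saturated ring carbon and bears two methyl groups. C6 bears the phenoxy group, and C1, C4 and C5 each bear one hydrogen. The ring holds two drawn double bonds, C4-C5 and C6-C1. In the drawn product the ring is gone: S8-C9 breaks. The chain runs from C9 through C6, C1 and C4 to C5 and ends in S8. S8-C5 rises to a double bond, as do C9-C6 and C1-C4. C6-C1 and C4-C5 drop to single bonds. The phenoxy group stays on C6, and the two methyl groups stay on C9.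

The drawn structures say which bonds change. The energy of the change and the position of the transition state along the path remain open, and for those the discussion turns to the calculation.

Throughout, the level is B3LYP-D3(BJ)/def2-SVP in the gas phase and the energies are given in electronic energy, unless something else is named; a barrier is counted from the minimum at the reactant end of the path. Likewise, by bond order is meant the Wiberg bond order in the IAO basis, by charge the IAO charge.

The bond to look at along the path is S8-C9. In the calculation, 3% into the stretch of the path in which the bonds change, the electronic energy at B3LYP-D3(BJ)/def2-SVP in the gas phase stands at 6.8 kcal/mol above the minimum at the reactant end of the path; S8-C9 is 1.97 Å long (bond order 0.89).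

Where along the stretch does S8-C9 reach half of its change? S8-C9 reaches half of its change at 49% of the stretch of the path in which the bonds change.

Where does the transition state lie? The transition state comes at 65% of that stretch.

How high is the barrier there? The calculation finds a 22.8 kcal/mol barrier in electronic energy above the minimum at the reactant end of the path at B3LYP-D3(BJ)/def2-SVP in the gas phase. Beside it stands a 31.9 kcal/mol barrier in electronic energy above the minimum at the reactant end of the path at ωB97M-V/def2-TZVP//B3LYP-D3(BJ)/def2-SVP in the gas phase.

How far has the bond change come at that point? Judged by how far the bond change has come at the transition state, 73% (under 40% early, over 60% late), the transition state is late; the per cent of the stretch says where it lies on the way, which is another measure. The path has a single stage.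

S8-C9 is again the bond to look at. 100% into the stretch of the path in which the bonds change, the electronic energy at B3LYP-D3(BJ)/def2-SVP in the gas phase stands at 20.8 kcal/mol above the minimum at the reactant end of the path; S8-C9 is 2.97 Å long (bond order 0.09).

The point at 100% of that stretch is not the path's end: its energy stands 4.0 kcal/mol above the minimum at the product end of the path. For the step as drawn, the calculation gives a reaction energy in electronic energy between the minima at the two ends of the path at B3LYP-D3(BJ)/def2-SVP in the gas phase that comes to 16.8 kcal/mol. This step's reaction energy is better taken from ωB97M-V/def2-TZVP, which on the same geometries gives +23.8 kcal/mol.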